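`N#C[C:9]1=[CH:7]C(=O)C=CC1=O.FC(F)(F)[C:5](=[O:1])[O:3][OH:6]`

C9 and C7 stand side by side in a six-membered ring, joined by a carbon-carbon double bond; C9 bears a cyano group, C7 bears one hydrogen, and each is bonded to a ring carbonyl carbon: `N#C[C:9]1=[CH:7]C(=O)C=CC1=O.FC(F)(F)[C:5](=[O:1])[O:3][OH:6]>>N#C[C@@:9]12C(=O)C=CC(=O)[C@@H:7]1[O:6]2.FC(F)(F)[C:5]([OH:1])=[O:3]`. The step drawn here, read from left to right, is an epoxidation of an alkene by a peracid (the Prilezhaev reaction). The alkene partner, `N#C[C:9]1=[CH:7]C(=O)C=CC1=O`, is a cyano-substituted benzoquinone. Its ring holds two carbonyl groups and a second carbon-carbon double bond, whose two carbons each bear one hydrogen and take no part in the step. The double bond between C9 and C7 is the one that reacts, and its two ends differ as drawn: C9 carries the cyano group and no hydrogen, while C7 carries a hydrogen and no other substituent. The peracid, `[O:1]=[C:5]([O:3][OH:6])C(F)(F)F`, is trifluoroperacetic acid. Its carbon C5 bears the trifluoromethyl group, a double bond to O1 and a single bond to O3. O3 and O6 are the two atoms of the peroxide link, and O6 carries the hydrogen H6. O6 is the atom handed over to the alkene. The O6-O3 bond breaks, the O6-H6 bond breaks, and the new bonds C9-O6 and C7-O6 form. C9-C7 drops to a single bond. On the peracid side, H6 ends on the carbonyl oxygen: H6-O1 forms, C5-O1 drops to a single bond, and O3-C5 rises to a double bond. The products are `N#C[C@:9]12[O:6][C@H:7]1C(=O)C=CC2=O`, whose new feature is a three-membered ring of C9, C7 and O6 fused to the six-membered ring, and `O=C(O)C(F)(F)F`, trifluoroacetic acid. B3LYP-D3(BJ)/def2-SVP for energies, geometries and harmonic frequencies alike, ideal gases at 298.15 K and 1 atm each; in this class two molecules meet at the saddle point, and barriers count from the separated molecules. From electronic to Gibbs free energy a barrier adds three changes: zero-point energy, thermal enthalpy, and entropy times minus the temperature. In electronic energy 15.6 kcal/mol, in free energy 26.5 kcal/mol: this reaction's correction comes to +10.9 kcal/mol. The entropy term alone comes to +11.4 kcal/mol: at the saddle point two molecules move as one unit, and free motion has turned into vibration. Four in five of 177 counted reactions of the class show a correction from +10.2 kcal/mol to +11.8 kcal/mol, median +10.8 kcal/mol; here it lies inside that range. What to try on a further reaction of the class: add 10.8 kcal/mol, allow a margin of 1.0 kcal/mol; at least four cases in five stayed inside that. Here: 26.4 kcal/mol by the sum, 26.5 kcal/mol by the calculation: 0.1 kcal/mol apart, inside the margin.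

How often such an estimate holds was counted on some computed cases of the class; for further cases it may hold less often.

This step's electronic barrier is better taken from ωB97M-V/def2-TZVP, which on the same geometries gives 29.4 kcal/mol.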